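In `N#C[C:8]1([OH:2])C[CH2:6]1` the ring carbon C8 carries three things: a cyano group, the hydroxyl group made of O2 and H2, and its two bonds into a three-membered carbon ring, one of them to the methylene carbon C6. The partner `[CH2:3]=[CH2:4]` is the plain alkene, with two equivalent methylene ends, C3 and C4, and no substituent on either. The product `N#C[C:8](C[CH2:6][CH2:4][CH3:3])=[O:2]` is an open chain in which C8 is a carbonyl carbon that still holds the cyano group. Reading from one side of the equation to the other gives the list of changes. The C6-C8 bond breaks, so the small ring opens. The C6-C4 bond forms and joins the freed methylene carbon to the alkene. The O2-H2 bond breaks, and the C3-H2 bond forms at the other alkene carbon. The C8-O2 bond rises to a double bond, and the C4-C3 bond drops to a single bond. At the saddle point the reacting atoms H2, O2, C8, C6, C4 and C3 form a ring of six atoms. The geometries were optimised at B3LYP-D3(BJ)/def2-SVP in the gas phase. How high is the barrier of this step, and by how much does the number move when the energy is evaluated at the other levels? As a convention, barriers are counted from the separated molecules; unless something else is named they are given in electronic energy, in the gas phase, at B3LYP-D3(BJ)/def2-SVP. The calculation gives the following result: on the geometries optimised at B3LYP-D3(BJ)/def2-SVP, the saddle point's and those of the minima on both sides, the barrier in electronic energy above the separated molecules in the gas phase comes to 35.6 kcal/mol at B3LYP-D3(BJ)/def2-SVP, 41.4 kcal/mol at B3LYP/def2-SVP and 46.6 kcal/mol at M06-2X/def2-TZVP. Next come the shifts against the level of the geometries. For the step without the dispersion term in the level's name, in electronic energy in the gas phase, the change from B3LYP-D3(BJ)/def2-SVP to B3LYP/def2-SVP//B3LYP-D3(BJ)/def2-SVP raises the barrier, counted from the separated molecules, by 5.8 kcal/mol. For the remaining level, in electronic energy in the gas phase, the change from B3LYP-D3(BJ)/def2-SVP to M06-2X/def2-TZVP//B3LYP-D3(BJ)/def2-SVP raises the barrier, counted from the separated molecules, by 11.0 kcal/mol.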